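I start with the drawing, `C=C=[C:8](C)/[C:4](=[CH:5]\O)[NH2:3]`. C8 carries a methyl group and is the inner end of an allene. C8 is bonded to C4. C4 carries the amino nitrogen N3 and is drawn double-bonded to C5. C5 holds one hydrogen and a hydroxyl group.

Now the other side, `C=C=[C:8](C)[CH:5](O)[C-:4]=[NH2+:3]`. C8 still has its methyl group and its allene. Its partner has changed. The bond C8-C5 forms. The bond C4-C8 breaks. The allenyl group has moved from one carbon to the neighbour. C4-C5 drops to a single bond. C4-N3 rises to a double bond. C4 is drawn with a negative formal charge and N3 with a positive one. C5 keeps its hydroxyl group and its hydrogen and now has four single bonds.

What does the saddle point look like? C8 must be in touch with both C4 and C5 while it shifts. Those three atoms form a three-membered ring at the saddle point. N3 lies outside that ring, and its bond to C4 changes too.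

I need an energy now, and I fix the convention before anything else: unless something else is named, an energy here is an electronic energy at B3LYP-D3(BJ)/def2-SVP in the gas phase, and a barrier is counted from the minimum at the reactant end of the path. The saddle point and the minima on both sides were optimised there. Every other level is a single point on those structures.

How high is the climb for this shift? What does each of the other levels make of it? I take them by name: the same functional stripped of its dispersion term, then the two with the triple-zeta basis set.

For the barriers, keeping the structures of the saddle point and of the minima on both sides as B3LYP-D3(BJ)/def2-SVP gave them, the barrier in electronic energy above the minimum at the reactant end of the path in the gas phase is 62.0 kcal/mol at B3LYP-D3(BJ)/def2-SVP, 62.0 kcal/mol at B3LYP/def2-SVP, 63.1 kcal/mol at M06-2X/def2-TZVP and 63.1 kcal/mol at ωB97M-V/def2-TZVP.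

Next question: what separates the two ends of the path? At the geometry's own level the calculation gives a 35.1 kcal/mol reaction energy in electronic energy between the minima at the two ends of the path at B3LYP-D3(BJ)/def2-SVP in the gas phase. The next level in my order yields a 35.3 kcal/mol reaction energy in electronic energy between the minima at the two ends of the path at B3LYP/def2-SVP//B3LYP-D3(BJ)/def2-SVP in the gas phase. Then comes a 33.4 kcal/mol reaction energy in electronic energy between the minima at the two ends of the path at M06-2X/def2-TZVP//B3LYP-D3(BJ)/def2-SVP in the gas phase. The remaining level returns a 30.8 kcal/mol reaction energy in electronic energy between the minima at the two ends of the path at ωB97M-V/def2-TZVP//B3LYP-D3(BJ)/def2-SVP in the gas phase.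

Now the shifts of the barrier against the geometry's own level, in the same order. To begin, in electronic energy in the gas phase, the change from B3LYP-D3(BJ)/def2-SVP to B3LYP/def2-SVP//B3LYP-D3(BJ)/def2-SVP moves the barrier, counted from the minimum at the reactant end of the path, by 0.0 kcal/mol, which counts as about the same. And at the end of my list, in electronic energy in the gas phase, the change from B3LYP-D3(BJ)/def2-SVP to ωB97M-V/def2-TZVP//B3LYP-D3(BJ)/def2-SVP raises the barrier, counted from the minimum at the reactant end of the path, by 1.1 kcal/mol.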